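`C[C:3]1=[CH:5][CH2:8][CH:9]=[C:2](C(F)F)[CH2:6]1`

Start with what you can read off the drawing, before you think about energies. The ring has six carbons, and two of them, C6 and C8, are methylene carbons that stand opposite each other. C6 carries H6 and C8 carries H8. What sits next to them? C6 has C3 on one side, bearing a methyl group, and C2 on the other, bearing a difluoromethyl group. C8 has C5 and C9 beside it, each with a single hydrogen. Neither group sits on a reacting atom, and both flank C6. Here is the step as drawn: `C[C:3]1=[CH:5][CH2:8][CH:9]=[C:2](C(F)F)[CH2:6]1>>C[c:3]1[cH:5][cH:8][cH:9][c:2](C(F)F)[cH:6]1.[H][H]`. The step drawn here, read from left to right, is a loss of dihydrogen from a cyclohexa-1,4-diene to an arene. Read the drawing and you see that H8-H6 forms while H8-C8 and C6-H6 break.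

What would someone with only these structures anticipate? The forecaster reasoned that the barrier would come from stretching two carbon-hydrogen bonds at once, which it mistook for strong ones (they are doubly allylic, and weak for their kind), and from bringing H6 and H8 close enough to bond. The forecaster argued that the two groups flanking C6 would loosen C6-H6 slightly. It reasoned that the coupling of the two departing hydrogens through the new bond would outweigh that small asymmetry. Both carbon-hydrogen bonds should therefore stretch to the same extent, with neither leading the other. The forecaster pictured a central transition state, with the hydrogens midway between their carbons and each other. The forecaster concluded that there would be no intermediate and no hidden second event, and that the path would run in a single stage.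

Now walk along the path. Barriers are counted from the minimum at the reactant end of the path; unless something else is named they are given in electronic energy, in the gas phase, at B3LYP-D3(BJ)/def2-SVP. The charges are IAO charges and the bond orders are of Wiberg's kind, in the IAO basis. Keep your eyes on H8-H6, H8-C8 and C6-H6 on the climb. 26% into the stretch of the path in which the bonds change, the electronic energy at B3LYP-D3(BJ)/def2-SVP in the gas phase stands at 45.4 kcal/mol above the minimum at the reactant end of the path; H8-H6 is 1.17 Å long (bond order 0.26), H8-C8 is 1.41 Å long (0.61), C6-H6 is 1.39 Å long (0.62).

Where does the transition state lie? The transition state lies at 36% of the stretch of the path in which the bonds change. The blind forecast that the transition state would be central holds: the three forming and breaking bonds have made 49% of their change in bond order at the transition state, on average: by that measure (under 40% early, over 60% late) it is central; where it lies on the way, in per cent of the stretch, is another measure.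

How high does the saddle point stand? The calculation gives a 51.8 kcal/mol barrier in electronic energy above the minimum at the reactant end of the path at ωB97M-V/def2-TZVP//B3LYP-D3(BJ)/def2-SVP in the gas phase. The path's own figure comes out as a 48.2 kcal/mol barrier in electronic energy above the minimum at the reactant end of the path at B3LYP-D3(BJ)/def2-SVP in the gas phase. The blind forecast of 42.0 kcal/mol for the barrier in electronic energy above the minimum at the reactant end of the path at B3LYP-D3(BJ)/def2-SVP in the gas phase was 6.2 kcal/mol too low.

Now take H8-C8 and C6-H6: do they change together? Along the path H8-C8 and C6-H6 change together. As to the sequence, the blind forecast that the two bonds would change together along the path is left without a verdict here. The forecast that the path would run in one stage holds: the path runs in one stage.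

Stay with H8-H6 on the far side of the saddle point. 96% into the stretch of the path in which the bonds change, the electronic energy at B3LYP-D3(BJ)/def2-SVP in the gas phase stands at 24.8 kcal/mol above the minimum at the reactant end of the path; H8-H6 is 0.77 Å long (bond order 0.93), H8-C8 is 2.12 Å long (0.05), C6-H6 is 2.09 Å long (0.05). The point at 96% of that stretch is not the path's end: its energy stands 24.2 kcal/mol above the minimum at the product end of the path. Finally comes a reaction energy of 0.6 kcal/mol in electronic energy between the minima at the two ends of the path at B3LYP-D3(BJ)/def2-SVP in the gas phase.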